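`C[CH:3]=[CH2:6].C=[CH:7][NH:9]N`

A methyl group and a hydrogen sit on C3 of propene, and C6 is the methylene end of its double bond; in vinylhydrazine, C7 carries a hydrogen and the terminal methylene group of the vinyl unit, and N9, bonded directly to C7, carries a hydrogen and an amino group: `C[CH:3]=[CH2:6].C=[CH:7][NH:9]N>>C=[CH:7][CH2:6][C@H:3](C)[NH:9]N`. In this step a carbon-carbon bond forms, a carbon-nitrogen bond forms, a carbon-nitrogen bond breaks and a carbon-carbon double bond becomes a single bond; the steps of its class, steps that start from two molecules, taken from a public data set and computed anew, all share this pattern of bonds between the same elements. For the class it counts which bonds change and which of them share an atom, nothing else in the molecules; no member has more than 10 non-hydrogen atoms. The reacting double bond belongs to propene, and the reacting single bond joins the vinyl carbon C7 to the inner nitrogen N9 of vinylhydrazine. C6-C7 forms between the methylene end of the alkene and the vinyl carbon. C3-N9 forms between the methyl-bearing carbon and the inner nitrogen. N9-C7 breaks in the same step, and C3-C6 drops to a single bond. At the saddle point, C3, C6, C7 and N9 form a ring of four atoms. New in the product are a methylene link, C6, between C7 and C3, and a stereocentre at C3, which bears the methyl group, a hydrogen, C6 and N9; C7 now bears C6 in place of nitrogen, and N9 bears C3 in place of the vinyl group. Measured from the separated molecules, the two barriers share one level, B3LYP-D3(BJ)/def2-SVP in the gas phase, which also gave geometries and harmonic frequencies; in this class two molecules meet at the saddle point. Vibrations keep half a quantum each even at absolute zero: the zero-point energy; its change on the way to the saddle point goes into the barrier. +0.9 kcal/mol: that is the correction of this step, whose barrier is 55.6 kcal/mol in electronic energy and 56.5 kcal/mol with zero-point energy. Four in five of 210 counted steps of the class show a correction from +0.3 kcal/mol to +1.9 kcal/mol, median +1.1 kcal/mol; this step's correction lies inside that range. With only the electronic barrier of a further step in hand: add 1.1 kcal/mol, keep 0.8 kcal/mol as margin; at least four of five counted steps lay inside. Here: 55.6 kcal/mol plus 1.1 kcal/mol makes 56.7 kcal/mol, against 56.5 kcal/mol computed: 0.2 kcal/mol apart, inside the margin.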